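The bonds of this step change inside a ring of five atoms at the saddle point, and you can find all five in the reaction as drawn: `C[C:4](C)=[N+:5]=[N-:9].CS[C:1](C)=[CH2:2]>>CS[C@@:1]1(C)[N:9]=[N:5][C:4](C)(C)[CH2:2]1`. Which atoms are they? Three belong to the diazo compound `C[C:4](C)=[N+:5]=[N-:9]`, and they make a chain: C4, which carries two methyl groups, then N5 with its formal plus charge, then N9 at the end with its formal minus charge. The other two belong to the alkene `[CH2:2]=[C:1](C)SC`: C2, the methylene end of the double bond, and C1, which carries a methyl group and the methylthio group.

What has to happen to these atoms? Look at the two ends of the chain and the two ends of the double bond, and pair them as the product does. C4-C2 forms, tying the carbon end of the chain to the methylene end of the alkene. N9-C1 forms, tying the nitrogen end of the chain to the carbon that bears the methylthio group. So two new bonds form in this one step, and you should read them off the drawing for yourself.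

And the old bonds? C2-C1 drops to a single bond. C4-N5 drops to a single bond as well. N5-N9 is drawn double on both sides, so the drawing gives you nothing to report there. Nothing leaves either: two molecules become one, and both nitrogens stay on board.

What do you have at the end? The product `CS[C@:1]1(C)[CH2:2][C:4](C)(C)[N:5]=[N:9]1` is a five-membered ring, and you walk round it as C1, N9, N5, C4, C2. The formal charges on N5 and N9 are gone. C2 stands between C4 and C1 and keeps its two hydrogens. C1 is the one stereocentre in the drawing, with methyl, methylthio, N9 and C2 as its four neighbours.

Energies are electronic, at B3LYP-D3(BJ)/def2-SVP; the barrier is counted from the complex of the two partners; each number in a solvent rests on single points at the gas-phase geometries and is set against the gas phase; 0.5 kcal/mol or less counts as about the same. The calculation gives this step a barrier of 15.4 kcal/mol in the gas phase. For acetonitrile, the conductor-like model lowers the barrier by 0.4 kcal/mol; SMD lowers it by 0.6 kcal/mol: the first counts as about the same as in the gas phase. For toluene, the conductor-like model lowers the barrier by 0.2 kcal/mol; SMD lowers it by 0.4 kcal/mol: both count as about the same as in the gas phase. Between the two solvents in the conductor-like model the barrier differs by 0.2 kcal/mol, which counts as about the same. The charges are IAO charges. The labelled atoms are C4, N5, N9, C1 and C2 as drawn, and the bonds that change at them are C4-C2 and N9-C1, which form, C4-N5 and C2-C1, each of which drops to a single bond, and N5-N9. At the transition state the labelled atoms bear 0.15 e less charge, signs aside, than at the reactant end of the path. Take the 7,221 steps computed alike whose labelled atoms bear over 0.10 e less charge, signs aside, at the transition state: in every 100 of them acetonitrile in the conductor-like model lowers the barrier in 31, leaves it about the same in 37 and raises it in 32; this step is among the 37 with about the same barrier; in SMD acetonitrile lowers this step's barrier.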